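`O=[N+]([O-])C1=CC=C[N-][C@:2]1(Sc1ccc([N+](=O)[O-])cc1)[F:5]`

Look at C2 in the drawing, the carbon that holds the fluorine. It carries four things: the fluorine F5, a sulfur that leads on to a benzene ring with a nitro group para to it, the ring nitrogen with its formal negative charge, and a ring carbon that holds a second nitro group. The nitrogen-containing ring has six atoms as drawn.

Here is the step: `O=[N+]([O-])C1=CC=C[N-][C@:2]1(Sc1ccc([N+](=O)[O-])cc1)[F:5]>>O=[N+]([O-])c1ccc(S[c:2]2ncccc2[N+](=O)[O-])cc1.[F-:5]`. Reading from left to right, C2-F5 breaks and fluoride leaves with the negative charge. The ring nitrogen ends up neutral, and the sulfur and both nitro groups stay on their carbons.

The step drawn here, read from left to right, is an elimination step of a nucleophilic aromatic substitution (the halide leaves the sigma complex).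

Anyone who hears "the barrier" for a step like this has some plain questions to ask. How high is the climb to the saddle point? From which point on the energy profile is it counted? How far does the number move when the same structures go to other levels of theory? What does the surrounding medium do to it?

For everything below, energies are given in electronic energy at ωB97M-V/def2-TZVP//B3LYP-D3(BJ)/ma-def2-SVP (with p functions on hydrogen) in a conductor-like polarizable continuum model of dimethyl sulfoxide and a barrier is counted from the reactant at its lowest located minimum, unless something else is named; the geometries were optimised in that medium too.

The loss of fluoride from C2 comes with a 2.4 kcal/mol barrier at ωB97M-V/def2-TZVP//B3LYP-D3(BJ)/ma-def2-SVP (with p functions on hydrogen) in a conductor-like polarizable continuum model of dimethyl sulfoxide, in electronic energy, above the reactant at its lowest located minimum.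

Any barrier is a difference between two points, and the choice of the lower point belongs to whoever quotes it. The path has a minimum of its own at the reactant end, and that is a second place to start the count. Counting from there, the calculation has a 2.4 kcal/mol barrier at ωB97M-V/def2-TZVP//B3LYP-D3(BJ)/ma-def2-SVP (with p functions on hydrogen) in a conductor-like polarizable continuum model of dimethyl sulfoxide, in electronic energy, above the minimum at the reactant end of the path.

Now keep the structures and change the method, much as one repeats a preparation with a second batch of reagent.

The barrier in electronic energy above the reactant at its lowest located minimum in a conductor-like polarizable continuum model of dimethyl sulfoxide, always with the saddle point and the minima on both sides as optimised at B3LYP-D3(BJ)/ma-def2-SVP (with p functions on hydrogen), comes to 1.9 kcal/mol at B3LYP-D3(BJ)/ma-def2-SVP (with p functions on hydrogen), 2.0 kcal/mol at B3LYP-D3(BJ)/def2-TZVP, 3.1 kcal/mol at ωB97X-D/def2-TZVP and 2.4 kcal/mol at ωB97M-V/def2-TZVP.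

The last thing to vary is the medium, and three of them can be set beside one another.

The barrier, counted from the reactant at its lowest located minimum, falls by 1.5 kcal/mol on the way from the gas phase into a conductor-like polarizable continuum model of dichloromethane, at B3LYP-D3(BJ)/ma-def2-SVP (with p functions on hydrogen), both on the geometries optimised in a conductor-like polarizable continuum model of dimethyl sulfoxide, in electronic energy.

Swap the medium and the barrier, counted from the reactant at its lowest located minimum, falls by 1.7 kcal/mol on the way from the gas phase into a conductor-like polarizable continuum model of dimethyl sulfoxide, at B3LYP-D3(BJ)/ma-def2-SVP (with p functions on hydrogen), both on the geometries optimised in a conductor-like polarizable continuum model of dimethyl sulfoxide, in electronic energy.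

Swap it once more and the barrier, counted from the reactant at its lowest located minimum, falls by 1.7 kcal/mol on the way from the gas phase into a conductor-like polarizable continuum model of water, at B3LYP-D3(BJ)/ma-def2-SVP (with p functions on hydrogen), both on the geometries optimised in a conductor-like polarizable continuum model of dimethyl sulfoxide, in electronic energy.

That leaves the place where the step leads, the substituted ring and free fluoride.

The path ends with a reaction energy of -12.6 kcal/mol at B3LYP-D3(BJ)/ma-def2-SVP (with p functions on hydrogen) in a conductor-like polarizable continuum model of dimethyl sulfoxide, in electronic energy, between the minima at the two ends of the path.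

The step closes with a reaction energy of -7.2 kcal/mol at ωB97M-V/def2-TZVP//B3LYP-D3(BJ)/ma-def2-SVP (with p functions on hydrogen) in a conductor-like polarizable continuum model of dimethyl sulfoxide, in electronic energy, between the minima at the two ends of the path.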